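Which bonds have to be made and broken when `C[S@:6](=[O:9])[C@@:1](C)(Cc1c(F)c(F)c(F)c(F)c1F)[CH3:5]>>C[S:6][OH:9].C[C:1](Cc1c(F)c(F)c(F)c(F)c1F)=[CH2:5]` is read from left to right?

Three bonds are drawn as changing: H5-O9 forms, and H5-C5 and C1-S6 break. The step drawn here, read from left to right, is a sulfoxide syn elimination.

The reactant, `C[S@](=O)C(C)(C)Cc1c(F)c(F)c(F)c(F)c1F`, is a sulfoxide. Its sulfur, S6, carries a methyl group, the oxygen O9 through a double bond, and the carbon C1, and S6 is drawn with a defined configuration. C1 bears no hydrogen: besides S6 it holds C5, a second methyl group and a methylene group. That methylene group links C1 to a benzene ring with fluorine on each of the five remaining ring carbons. C5 is a methyl carbon with three hydrogens, and H5 is one of them. H5 passes from C5 to O9. C5-C1, drawn as a single bond in the reactant, rises to a double bond. One product, `C[S:6][OH:9]`, is methanesulfenic acid: S6 carries its methyl group and a single bond to O9, and O9 carries the former H5. The other product, `[CH2:5]=[C:1](C)Cc1c(F)c(F)c(F)c(F)c1F`, is an alkene with C5 as its methylene end, and its C1 bears the second methyl group and the methylene group that leads to the fluorinated ring.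

Barriers are told in electronic energy, at B3LYP-D3(BJ)/def2-SVP; as its zero a barrier has the reactant at its lowest located minimum; the geometries are those optimised in the gas phase, and a solvent model enters by single-point energies on them. This step has a barrier of 23.1 kcal/mol in the gas phase and one of 24.3 kcal/mol in a conductor-like polarizable continuum model of toluene: a change of +1.2 kcal/mol. Among the steps counted for the class, 106 in all, the median of the shifts is +1.1 kcal/mol, and +0.4 kcal/mol to +1.6 kcal/mol is the span of eight in ten; this step, itself counted, lies within that span. When a further step of the class is taken up, the class's rule gives that step's barrier in the conductor-like model of toluene as the one in the gas phase plus 1.1 kcal/mol; the margin that goes with the estimate is 0.7 kcal/mol (so far does the span reach from its median); no error of a continuum model is in that margin, only the spread of the shift; the margin of this class is larger than half of its median shift (0.7 kcal/mol against 1.1 kcal/mol): in eight of ten counted steps the barrier shifts the same way, by +0.4 kcal/mol at one end and +1.6 kcal/mol at the other. With this step's own numbers the rule reads 23.1 kcal/mol plus 1.1 kcal/mol, or 24.2 kcal/mol; computed in the conductor-like model of toluene, the barrier is 24.3 kcal/mol; the gap, 0.1 kcal/mol, lies inside the margin; with nothing added the gap would be 1.2 kcal/mol. This step's gas-phase barrier is better taken from ωB97M-V/def2-TZVP, which on the same geometries gives 35.4 kcal/mol.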